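`C/[N+:2]([CH2-:8])=[CH:6]\c1ccc(F)cc1.C[CH:4]=[CH2:5]>>C[N:2]1[CH2:8][CH2:5][C@H:4](C)[C@H:6]1c1ccc(F)cc1`

`CC(=O)/[CH:6]=[N+:2](\C)[CH2-:8].C[CH:4]=[CH2:5]>>CC(=O)[C@@H:6]1[N:2](C)[CH2:8][CH2:5][C@H:4]1C`

Taken from left to right as drawn, each of the two reactions is a 1,3-dipolar cycloaddition of an azomethine ylide to an alkene.

Both reactions start from the same alkene, propene, with C4 carrying the methyl group and C5 as its unsubstituted end. Both also start from an ylide built on the same chain of three atoms: C6, N2 and C8. N2 carries a methyl group and a formal plus charge, C8 is a methylene end with a formal minus charge, and a double bond joins N2 to C6. The left-hand side of each reaction is therefore two separate molecules. The right-hand side is one molecule, a pyrrolidine whose five-membered ring runs through N2, C8, C5, C4 and C6. Two new bonds close that ring: C6-C4 forms and C8-C5 forms. C6-N2 drops to a single bond, C4-C5 drops to a single bond, and the formal charges on N2 and C8 are gone.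

The one change between the reactions is the group on C6. In the 4-fluorophenyl member, a ring carbon of the aryl group is bonded to C6, with the fluorine para to that carbon. In the acetyl member, the carbonyl carbon is bonded to C6 and carries the oxygen and a methyl group. On both sides of each reaction, the group sits directly on C6, an atom whose bonds change.

The four numbers rest on the structures optimised at B3LYP-D3(BJ)/def2-SVP; a reaction energy is, for both members, the difference between the separate, relaxed molecules of the two sides, left-hand side subtracted from right-hand side; lower means more negative or less positive, and a lower member is named only where the two differ by more than 1.0 kcal/mol; neither the kind of energy nor the medium changes: each number is an electronic reaction energy in the gas phase.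

Taken at B3LYP-D3(BJ)/def2-SVP, the reaction energy is -68.1 kcal/mol in the 4-fluorophenyl member's case and -53.7 kcal/mol in the acetyl member's: a difference of 14.4 kcal/mol, and the 4-fluorophenyl member lies lower.

At B3LYP-D3(BJ)/def2-TZVP, -61.5 kcal/mol is computed as the reaction energy of the 4-fluorophenyl member, -47.5 kcal/mol as that of the acetyl member: a difference of 14.0 kcal/mol, and the 4-fluorophenyl member lies lower.

The difference, the acetyl member's reaction energy less the 4-fluorophenyl member's, is itself a reaction energy: that of a formal exchange, the acetyl member's reaction run forwards and the 4-fluorophenyl member's run backwards.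

From B3LYP-D3(BJ)/def2-SVP to B3LYP-D3(BJ)/def2-TZVP, +6.6 kcal/mol is the shift of the 4-fluorophenyl member's reaction energy and +6.2 kcal/mol that of the acetyl member's; with its sign, the difference is +14.4 kcal/mol before and +14.0 kcal/mol after the change, 0.4 kcal/mol apart.

From 487 reactions of this class 603 pairs were formed and counted: the median shift of a reaction energy is 6.9 kcal/mol in size, the median change of a difference 0.5 kcal/mol; eight in ten differences change by 1.1 kcal/mol or less; 488 pairs can be ranked at B3LYP-D3(BJ)/def2-SVP, and at B3LYP-D3(BJ)/def2-TZVP the ranking is unchanged in 441, reversed in none and lost, as too close, in 47; this pair is one of the pairs counted for the class.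

If a further pair from the class is to be judged, estimate the difference at B3LYP-D3(BJ)/def2-TZVP by the one at B3LYP-D3(BJ)/def2-SVP; eight times out of ten the two lie within 1.1 kcal/mol; the lower member stays the lower in 441 of 488 pairs that can be ranked; one reaction energy alone shifts by 6.9 kcal/mol in the median, at least double the 0.5 kcal/mol of a difference; what is measured is the change of level, not the error of either level.

In this pair the difference changes by 0.4 kcal/mol, within the rule's 1.1 kcal/mol; the 4-fluorophenyl member stays the lower member, at B3LYP-D3(BJ)/def2-SVP and at B3LYP-D3(BJ)/def2-TZVP.

How often such an estimate holds was counted on some computed cases of the class; for further cases it may hold less often.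

With the geometries unchanged, a better level, ωB97M-V/def2-TZVP, gives reaction energies of -76.5 kcal/mol for the 4-fluorophenyl member and -61.2 kcal/mol for the acetyl member.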